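Trust nothing that is not on the page, so begin there. In the anion `CC(=O)[C:3](C)(C)[C:4]([N-:2][O:7][C:5](C)=O)=[O:6]` the drawn negative charge sits on N2. N2 has two neighbours: C4, a carbonyl carbon bearing O6, and O7, which carries the acetyl carbon C5. C4 is in turn joined to C3, a carbon with four carbon neighbours: C4, two methyl groups and the carbonyl carbon of a ketone group. So C3 carries no hydrogen, and neither does N2.

The step as drawn runs `CC(=O)[C:3](C)(C)[C:4]([N-:2][O:7][C:5](C)=O)=[O:6]>>C[C:5](=O)[O-:7].CC(=O)[C:3](C)(C)[N:2]=[C:4]=[O:6]`. As drawn, from left to right, this step is a Lossen rearrangement of an O-acyl hydroxamate anion to an isocyanate and a carboxylate ion.

Compare the two sides atom by atom. C3 has parted from C4 and is bonded to N2, so C3-N2 forms and C3-C4 breaks. N2-O7 breaks as well, and O7 leaves with C5 as the carboxylate ion. C4 stays on N2 and keeps O6, and C4-N2 rises to a double bond. The ketone group and the two methyl groups stay on C3 on both sides. The page shows two bonds breaking and one forming; the sequence and the height stay open. A claim about either needs a stated convention.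

Unless something else is named, barriers are counted from the minimum at the reactant end of the path and given in electronic energy, in a conductor-like polarizable continuum model of water, at B3LYP-D3(BJ)/ma-def2-SVP (with p functions on hydrogen); the geometries were optimised in that medium too. Charges are IAO charges and bond orders are Wiberg bond orders in the IAO basis.

Start with the bond that ties O7 to N2, and with C3, which has to reach N2. Where do N2, O7 and C3 stand partway up the climb? Once 26% of the stretch of the path in which the bonds change lies behind, the electronic energy at B3LYP-D3(BJ)/ma-def2-SVP (with p functions on hydrogen) in a conductor-like polarizable continuum model of water has come to 24.1 kcal/mol above the minimum at the reactant end of the path; C3-N2 measures 2.21 Å (bond order 0.15), C3-C4 measures 1.77 Å (0.60), N2-O7 measures 1.99 Å (0.44).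

Now the top of the barrier. Where on the way does the transition state lie? The transition state is reached at 33% of the stretch of the path in which the bonds change. How much of the change in C3-N2, C3-C4 and N2-O7 has taken place by then? The three forming and breaking bonds have made 47% of their change in bond order at the transition state, on average: by that measure (under 40% early, over 60% late) it is central; where it lies on the way, in per cent of the stretch, is another measure. And how high is that transition state? In the calculation the climb comes out as a 25.7 kcal/mol barrier in electronic energy above the minimum at the reactant end of the path at B3LYP-D3(BJ)/ma-def2-SVP (with p functions on hydrogen) in a conductor-like polarizable continuum model of water. Beside it stands a 30.8 kcal/mol barrier in electronic energy above the minimum at the reactant end of the path at ωB97M-V/def2-TZVP//B3LYP-D3(BJ)/ma-def2-SVP (with p functions on hydrogen) in a conductor-like polarizable continuum model of water.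

A sceptic checks the sequence too. Do N2-O7 and C3-N2 change together, or one after the other? Along the path N2-O7 changes before C3-N2. At what place on the stretch does each of those two bonds reach the midpoint of its change? N2-O7 reaches half of its change at 25% of the stretch of the path in which the bonds change, and C3-N2 reaches half of its change at 55% of that stretch. Which of the two is further along at the transition state? N2-O7 is further along than C3-N2 at the transition state. The path runs in one stage.

Turn to C3 again, the atom that is bonded to N2 in the isocyanate as drawn. What has become of C3-N2, C3-C4 and N2-O7 further along the stretch? Once 98% of the stretch of the path in which the bonds change lies behind, the electronic energy at B3LYP-D3(BJ)/ma-def2-SVP (with p functions on hydrogen) in a conductor-like polarizable continuum model of water has come to 15.3 kcal/mol below the minimum at the reactant end of the path; C3-N2 measures 1.52 Å (bond order 0.85), C3-C4 measures 2.23 Å (0.04), N2-O7 measures 2.78 Å (0.01). The point at 98% of that stretch is not the path's end: its energy stands 19.7 kcal/mol above the minimum at the product end of the path. The step closes with a reaction energy of -35.0 kcal/mol in electronic energy between the minima at the two ends of the path at B3LYP-D3(BJ)/ma-def2-SVP (with p functions on hydrogen) in a conductor-like polarizable continuum model of water.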